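The reacting atoms form a ring of six atoms at the saddle point, and I read them off the step as drawn: `CC[C:3]([CH:5]=[CH2:6])=[CH2:8].N#C[C:7]#[CH:2]>>CC[C:3]1=[CH:5][CH2:6][CH:2]=[C:7](C#N)[CH2:8]1`. I walk round that ring: C6, C5, C3, C8, C7, C2. The diene runs from C6 through C5 and C3 to C8, with an ethyl group on C3. The alkyne is C2 and C7, with a hydrogen on C2 and a cyano group on C7. Two bonds form: C6-C2 and C8-C7. I check the rest against the product. C6-C5 drops to a single bond. C3-C8 drops to a single bond. C5-C3 rises to a double bond. C2-C7 starts triple and drops to a double bond. The new ring keeps the ethyl group on C3 and the cyano group on C7. That settles the bookkeeping. The step drawn here, read from left to right, is a Diels-Alder reaction with an alkyne as the dienophile.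

Now the energy. The saddle point and the minima on both sides were optimised at B3LYP-D3(BJ)/def2-SVP. I call that the geometry's own level. Every other level here is a single point on those geometries. Two questions are open. What does going to each other level do to the barrier? And what barrier stands at each level? Unless something else is named, an energy here is an electronic energy at B3LYP-D3(BJ)/def2-SVP in the gas phase and a barrier is counted from the separated molecules.

I take the shifts one at a time. I begin with the level that keeps the functional and swaps the basis set. In electronic energy in the gas phase, the change from B3LYP-D3(BJ)/def2-SVP to B3LYP-D3(BJ)/def2-TZVP//B3LYP-D3(BJ)/def2-SVP raises the barrier, counted from the separated molecules, by 2.2 kcal/mol. Next I keep that basis set and swap the functional. In electronic energy in the gas phase, the change from B3LYP-D3(BJ)/def2-SVP to M06-2X/def2-TZVP//B3LYP-D3(BJ)/def2-SVP raises the barrier, counted from the separated molecules, by 6.1 kcal/mol. Then I take the level with another functional and another basis set. In electronic energy in the gas phase, the change from B3LYP-D3(BJ)/def2-SVP to ωB97X-D/6-311+G(d,p)//B3LYP-D3(BJ)/def2-SVP raises the barrier, counted from the separated molecules, by 5.6 kcal/mol.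

Now the barriers themselves, in that same order, with the geometry's own level at the head. On the geometries optimised at B3LYP-D3(BJ)/def2-SVP, the saddle point's and those of the minima on both sides, the barrier in electronic energy above the separated molecules in the gas phase comes to 12.6 kcal/mol at B3LYP-D3(BJ)/def2-SVP, 14.8 kcal/mol at B3LYP-D3(BJ)/def2-TZVP, 18.7 kcal/mol at M06-2X/def2-TZVP and 18.2 kcal/mol at ωB97X-D/6-311+G(d,p).

One end of the path is still open. Where does the product lie against the two starting molecules? I go through the levels in the same order again. The step has a reaction energy that comes to -69.5 kcal/mol in electronic energy between the separate, relaxed molecules of the two sides at B3LYP-D3(BJ)/def2-SVP in the gas phase. Beside it stands a reaction energy that comes to -63.1 kcal/mol in electronic energy between the separate, relaxed molecules of the two sides at B3LYP-D3(BJ)/def2-TZVP//B3LYP-D3(BJ)/def2-SVP in the gas phase. Next comes a reaction energy that comes to -66.5 kcal/mol in electronic energy between the separate, relaxed molecules of the two sides at M06-2X/def2-TZVP//B3LYP-D3(BJ)/def2-SVP in the gas phase. The round closes with a reaction energy that comes to -70.5 kcal/mol in electronic energy between the separate, relaxed molecules of the two sides at ωB97X-D/6-311+G(d,p)//B3LYP-D3(BJ)/def2-SVP in the gas phase.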